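Read from its structures, `CC(=O)N[c:1]1o[cH:4][cH:8][cH:5]1.CC(=O)OC[CH:2]=[O:3]>>CC(=O)N[C@@:1]12O[C@@H:4]([CH:8]=[CH:5]1)[O:3][C@H:2]2COC(C)=O` places an acetylamino group on C1, a furan ring carbon bonded to the ring oxygen, while C4, the other carbon on that oxygen, carries a hydrogen. In the aldehyde, C2 bears the acetoxymethyl group and is doubly bonded to O3. Two bonds form, C1-C2 and C4-O3, and they close a six-membered ring of C1, C2, O3, C4, C8 and C5. C2-O3 drops to a single bond, C1-C5 and C8-C4 each drop to a single bond, and C5-C8 rises to a double bond. The step drawn here, read from left to right, is a hetero-Diels-Alder reaction of a diene with a heterodienophile. At the transition state the reacting atoms form a ring of six atoms, endo with acetoxymethyl as the reference group.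

How high is the barrier of this step? What becomes of that figure when the kind of energy changes, and what becomes of it when the count starts elsewhere?

What follows is electronic energy at ωB97M-V/def2-TZVP on geometries from B3LYP-D3(BJ)/def2-SVP in the gas phase, with each barrier counted from the separated molecules, wherever nothing else is named. The saddle point carries a 21.9 kcal/mol barrier in electronic energy above the separated molecules at ωB97M-V/def2-TZVP//B3LYP-D3(BJ)/def2-SVP in the gas phase. With zero-point energy included, the calculation has a 24.3 kcal/mol barrier in electronic energy with zero-point energy above the separated molecules at ωB97M-V/def2-TZVP//B3LYP-D3(BJ)/def2-SVP in the gas phase. Enthalpy comes next, with a 23.0 kcal/mol barrier in enthalpy above the separated molecules at ωB97M-V/def2-TZVP//B3LYP-D3(BJ)/def2-SVP in the gas phase. The computed free energy brings a 40.2 kcal/mol barrier in free energy (harmonic, 1 atm) above the separated molecules at ωB97M-V/def2-TZVP//B3LYP-D3(BJ)/def2-SVP in the gas phase.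

The treatment of low modes after Grimme gives each vibration an entropy between that of a harmonic oscillator and that of a free rotor, closer to the rotor the softer the vibration, and keeps zero-point energy and enthalpy harmonic. That treatment yields a 39.8 kcal/mol barrier in free energy (low modes after Grimme, 1 atm) above the separated molecules at ωB97M-V/def2-TZVP//B3LYP-D3(BJ)/def2-SVP in the gas phase. A change of standard state then leads to a 38.3 kcal/mol barrier in free energy (harmonic, 1 M) above the separated molecules at ωB97M-V/def2-TZVP//B3LYP-D3(BJ)/def2-SVP in the gas phase and to a 37.9 kcal/mol barrier in free energy (low modes after Grimme, 1 M) above the separated molecules at ωB97M-V/def2-TZVP//B3LYP-D3(BJ)/def2-SVP in the gas phase.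

From where is the climb counted? From the complex, the calculation has a 27.6 kcal/mol barrier in electronic energy above the complex of the two partners at ωB97M-V/def2-TZVP//B3LYP-D3(BJ)/def2-SVP in the gas phase. The same zero carries a 32.8 kcal/mol barrier in free energy (harmonic, 1 M) above the complex of the two partners at ωB97M-V/def2-TZVP//B3LYP-D3(BJ)/def2-SVP in the gas phase.

How far apart do the two zeros lie? Counted from the complex of the two partners the barrier in electronic energy at B3LYP-D3(BJ)/def2-SVP in the gas phase is 10.4 kcal/mol higher than counted from the separated molecules. The depth of the complex is no sharp number here: in a double-zeta basis close partners borrow each other's basis functions, and that lowers both the complex and the transition state by a few kcal/mol against the separated molecules.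

The path ends with a reaction energy of 11.3 kcal/mol in electronic energy between the minima at the two ends of the path at B3LYP-D3(BJ)/def2-SVP in the gas phase. The step closes with a reaction energy of 3.4 kcal/mol in electronic energy between the minima at the two ends of the path at ωB97M-V/def2-TZVP//B3LYP-D3(BJ)/def2-SVP in the gas phase.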